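`Cl[c:7]1o[cH:9][cH:3][cH:2]1.C1CC1[CH:4]=[O:8]`

Bonds to make: C9-C4 forms and C7-O8 forms. Nothing is broken outright. The two partners are `Cl[c:7]1o[cH:9][cH:3][cH:2]1` and `C1CC1[CH:4]=[O:8]`, and the product is `Cl[C@:7]12O[C@H:9]([CH:3]=[CH:2]1)[C@@H:4](C1CC1)[O:8]2`. Reading the drawings: C9 and C7 are the two ring carbons next to the furan oxygen, and C7 carries the chlorine. C4 is the aldehyde carbon, bearing the cyclopropyl group, and O8 is its oxygen. In the same step C9-C3 drops to a single bond, C2-C7 drops to a single bond, C4-O8 drops to a single bond, and C3-C2 rises to a double bond. The product is a bicycle in which C7 holds the chlorine and two oxygens.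

At the saddle point the reacting atoms C9, C3, C2, C7, O8 and C4 form a ring of six atoms, and the approach is exo. All geometries come from B3LYP-D3(BJ)/def2-SVP; every other level named below is a single point on them.

Questions for myself. How high is the climb from the separated molecules? Where does the product lie against the two reactants? How does each number look at the other levels?

Convention for these notes: unless something else is named, an energy here is an electronic energy at B3LYP-D3(BJ)/def2-SVP in the gas phase, and a barrier is counted from the separated molecules. At the geometry's own level I get a barrier of 26.3 kcal/mol in electronic energy above the separated molecules at B3LYP-D3(BJ)/def2-SVP in the gas phase. For the balance of the two sides the calculation has a 6.3 kcal/mol reaction energy in electronic energy between the separate, relaxed molecules of the two sides at B3LYP-D3(BJ)/def2-SVP in the gas phase.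

Now the other small-basis level. It returns a barrier of 22.4 kcal/mol in electronic energy above the separated molecules at PBE0-D3(BJ)/def2-SVP//B3LYP-D3(BJ)/def2-SVP in the gas phase. As a shift, set against B3LYP-D3(BJ)/def2-SVP, PBE0-D3(BJ)/def2-SVP//B3LYP-D3(BJ)/def2-SVP lowers the barrier, counted from the separated molecules, by 3.9 kcal/mol, both in electronic energy in the gas phase. The two sides come out with a -1.5 kcal/mol reaction energy in electronic energy between the separate, relaxed molecules of the two sides at PBE0-D3(BJ)/def2-SVP//B3LYP-D3(BJ)/def2-SVP in the gas phase.

Next the two levels with the Minnesota name. One of them has a barrier of 27.4 kcal/mol in electronic energy above the separated molecules at M06-2X/6-311+G(d,p)//B3LYP-D3(BJ)/def2-SVP in the gas phase, beside a 2.3 kcal/mol reaction energy in electronic energy between the separate, relaxed molecules of the two sides at M06-2X/6-311+G(d,p)//B3LYP-D3(BJ)/def2-SVP in the gas phase. Here set against B3LYP-D3(BJ)/def2-SVP, M06-2X/6-311+G(d,p)//B3LYP-D3(BJ)/def2-SVP raises the barrier, counted from the separated molecules, by 1.1 kcal/mol, both in electronic energy in the gas phase. Its sibling yields a barrier of 29.0 kcal/mol in electronic energy above the separated molecules at M06-2X/def2-TZVP//B3LYP-D3(BJ)/def2-SVP in the gas phase, beside a 4.2 kcal/mol reaction energy in electronic energy between the separate, relaxed molecules of the two sides at M06-2X/def2-TZVP//B3LYP-D3(BJ)/def2-SVP in the gas phase. For that one, set against B3LYP-D3(BJ)/def2-SVP, M06-2X/def2-TZVP//B3LYP-D3(BJ)/def2-SVP raises the barrier, counted from the separated molecules, by 2.7 kcal/mol, both in electronic energy in the gas phase.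

Then the two range-separated levels, shifts only. Set against B3LYP-D3(BJ)/def2-SVP, ωB97X-D/6-311+G(d,p)//B3LYP-D3(BJ)/def2-SVP raises the barrier, counted from the separated molecules, by 2.1 kcal/mol, both in electronic energy in the gas phase. Set against B3LYP-D3(BJ)/def2-SVP, ωB97M-V/def2-TZVP//B3LYP-D3(BJ)/def2-SVP moves the barrier, counted from the separated molecules, by 0.7 kcal/mol, which counts as about the same, both in electronic energy in the gas phase.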